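The bonds to break in `COC(=O)[C:5]1=[CH:3][C@H:7]2[C@@H](C(=O)C(F)(F)F)C[C@@H:1]1[O:2][C:8]2=O>>COC(=O)[C:5]1=[CH:1]C[C@H](C(=O)C(F)(F)F)[CH:7]=[CH:3]1.O=[C:8]=[O:2]` are C7-C8 and C1-O2; none forms between atoms that were unbonded. The step drawn here, read from left to right, is a retro-Diels-Alder loss of carbon dioxide from the bicyclic adduct of a 2-pyrone and an alkene. The reactant has C1 and C7 as bridgeheads, joined by three two-atom bridges: C5 and C3, O2 and C8, and a methylene carbon with the neighbouring carbon that bears the trifluoroacetyl group. Each pair of bridges closes a six-membered ring. C1 carries one hydrogen and is bonded to O2, to C5 and to the methylene carbon. C7 carries one hydrogen and is bonded to C8, to C3 and to the carbon with the trifluoroacetyl group. C8 is a carbonyl carbon, with O2 as its second oxygen. C5 carries the methyl ester group and stands in a double bond to C3, which carries one hydrogen. O2-C8 rises to a double bond, and C8 leaves with its two oxygens as carbon dioxide. C3-C5 drops to a single bond, and C7-C3 and C5-C1 each rise to a double bond. The six-membered ring of the other product is a cyclohexadiene, its two double bonds linked through C3-C5, with the ester group on C5, a diene carbon. The structures are the gas-phase ones throughout, and a solvent model is laid on them in single-point calculations; the zero of every barrier is the reactant at its lowest located minimum; barriers are told in electronic energy, at B3LYP-D3(BJ)/def2-SVP. In the gas phase this step's barrier is 31.8 kcal/mol; in a conductor-like polarizable continuum model of acetonitrile it is 31.0 kcal/mol: the change of medium shifts the barrier by -0.8 kcal/mol. Taking the 400 counted steps of the class together, the shift of the barrier has -1.8 kcal/mol as its median and -2.4 kcal/mol to -0.8 kcal/mol as the span of eight in ten; this step, itself counted, lies at the upper edge of that span. If a further step of this class is in question, the barrier in the conductor-like model of acetonitrile is estimated as the one in the gas phase less 1.8 kcal/mol; the margin on that is 1.0 kcal/mol, the span's greatest distance from the median; the margin tells how well the one medium's barrier can stand in for the other's, nothing on the continuum model's accuracy; more than half of the median shift is margin here (1.0 kcal/mol of 1.8 kcal/mol): the direction carries to a further step, the size much less so. Taking this step as the case, 31.8 kcal/mol less 1.8 kcal/mol is 30.0 kcal/mol, and the calculation in the conductor-like model of acetonitrile has 31.0 kcal/mol, a distance of 1.0 kcal/mol, inside the margin; had nothing been taken off, only 0.8 kcal/mol would lie between the two: this step is served better without the rule.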